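Student: This formamide loses hydrogen and becomes an isocyanate; how high is the barrier of that step, and what margin do I keep for a further step of its kind?

Tutor: Start with the groups on the reacting atoms in the drawing, `CC[C@@H](C)[NH:7][CH:6]=O>>CC[C@@H](C)[N:7]=[C:6]=O.[H][H]`: N7 carries H7 and a sec-butyl group, and its neighbour C6 carries H6 and a doubly bonded oxygen. The class of this step gathers steps that start from one molecule, drawn from two public data sets and recomputed at one level, in each of which, as here, a hydrogen-hydrogen bond forms, a carbon-hydrogen bond breaks, a hydrogen-nitrogen bond breaks and a carbon-nitrogen single bond becomes a double bond. For the class it counts which bonds change and which of them share an atom, nothing else in the molecule; no member has more than 8 non-hydrogen atoms.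

The reactant, `CC[C@@H](C)[NH:7][CH:6]=O`, is a formamide, with C6 as its formyl carbon. The carbon joined to N7 is a stereocentre that bears a methyl group, an ethyl group and one hydrogen. Two bonds break in this step, C6-H6 and N7-H7. The two hydrogens they release come from neighbouring atoms, and one new bond, H7-H6, joins them into the small product, `[H][H]`. N7-C6 rises to a double bond. At the saddle point, H7, H6, C6 and N7 form a ring of four atoms. The other product, `CC[C@@H](C)[N:7]=[C:6]=O`, is an isocyanate: C6 now bears a double bond to N7 beside the one to oxygen and has no hydrogen, and N7 has no hydrogen either.

In this class one molecule passes through the saddle point; level, geometries and harmonic frequencies: B3LYP-D3(BJ)/def2-SVP, gas phase; both barriers count from the minimum at the reactant end of the path. No vibration is ever at rest; what all of them keep at absolute zero is the zero-point energy, and its change enters the barrier. -6.8 kcal/mol: that is the correction of this step, whose barrier is 81.7 kcal/mol in electronic energy and 74.9 kcal/mol with zero-point energy. 50 steps counted for the class: a median correction of -6.8 kcal/mol, four in five between -8.1 kcal/mol and -6.3 kcal/mol; this step's correction lies inside that range. The rule to carry over: electronic barrier less 6.8 kcal/mol gives the barrier with zero-point energy, within 1.3 kcal/mol for at least four in five counted steps. Here: 74.9 kcal/mol with the median correction, 74.9 kcal/mol by the calculation: 0.0 kcal/mol apart, inside the margin.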